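In `[CH:7]([C:10]([O:9][c:2]1c(c[cH:1][c:6]([cH:8]1)N(C(=O)C)Cc1cc(OC)c(c(c1)OC)OC)OC)(C)C)=[CH2:11]>>O(c1c(OC)c(OC)cc(c1)CN(C(=O)C)[C:6]1=[CH:1]C=C(OC)[C:2]([C@@H:8]1[CH2:11][CH:7]=[C:10](C)C)=[O:9])C`, the ring carbon C2 carries the ether oxygen O9, and O9 is bonded to C10, a carbon with two methyl groups and a vinyl group made up of C7 and C11. One ring neighbour of C2 bears a methoxy group. The other is C8, which bears a hydrogen and is joined to C6, the carbon that holds the amide nitrogen. That nitrogen also carries an acetyl group and a trimethoxybenzyl group. Read left to right, the step is the Claisen rearrangement of an allyl aryl ether. One bond forms and one breaks: C11-C8 forms and C10-O9 breaks. In the product, O9 is a carbonyl oxygen on C2, C8 bears its hydrogen and the chain through C11, C11-C7 has become a single bond, and C7 and C10 share the double bond.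

The forecaster reasoned that loss of the benzene ring would make the step demanding. The forecaster expected the two methyl groups on C10 to weaken the carbon-oxygen bond and to stabilise the allyl-like fragment. The forecaster thought that the methoxy group would raise the energy of the reactant somewhat. The amide nitrogen should assist attack at C8 by donating electron density, and its twist out of the ring should add a mild penalty there. The forecaster pictured a loose and dissociative transition state. The stabilised tertiary centre should stretch C10-O9 strongly. The forecaster reasoned that C11-C8 would be long in an early structure. The two bonds should be nearly equal in length.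

The computed structure has a C11-C8 separation of 2.17 Å and C10-O9 at 2.13 Å in the transition state. Beside these stand C10-O9 measuring 1.46 Å at the reactant end and C11-C8 measuring 1.57 Å at the product end. The blind forecast of 2.45 Å for C11-C8 at the saddle point lay 0.28 Å too long. As to the breaking bond, the forecast of 2.45 Å for C10-O9 turned out 0.32 Å too long.

The Wiberg bond orders were computed with GFN2-xTB. The two drawn bonds show a bond order of 0.33 for C11-C8 in the transition state and a bond order of 0.26 for C10-O9. Around the ring, the calculation finds a bond order of 1.20 for C2-C8, a bond order of 1.23 for C8-C6 and a bond order of 1.55 for C6-C1. The atoms between the ring and the migrating chain show a bond order of 1.47 for O9-C2, a bond order of 1.41 for C7-C10 and a bond order of 1.49 for C11-C7.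

The source of the structures and energies is a neural network potential named OrbMol v2. Values are gas-phase electronic energy, measured from the minimum on the reactant side, unless noted. The step carries a 34.4 kcal/mol barrier. The blind guess of 30.0 kcal/mol for the barrier proved 4.4 kcal/mol too low. The energy balance of the step is a reaction energy of 9.2 kcal/mol between the minima at either end. The path was traced from one initial conformer. The potential was fitted to ωB97M-V/def2-TZVPD. A fit to DFT on related steps lowered the energy of the saddle point by three tenths of a kcal/mol.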